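`[cH:5]1[cH:7][n:10][n:8][cH:1][n:9]1.CC(=O)[C:4](C)=[CH2:11]>>CC(=O)[C@@:4]1(C)[C@@H:7]2[CH:5]=[N:9][C@@H:1]([N:8]=[N:10]2)[CH2:11]1`

`[cH:5]1[cH:7][n:10][n:8][cH:1][n:9]1.C[C:4](C=O)=[CH2:11]>>C[C@@:4]1(C=O)[C@H:7]2[CH:5]=[N:9][C@H:1]([N:8]=[N:10]2)[CH2:11]1`

The pair shown is made of two reactions of a single class: each time, from left to right as drawn, a Diels-Alder reaction of an azine with an alkene or allene.

The single change is the group on C4: the acetyl group in the acetyl member, the formyl group in the formyl member. On the left-hand side of each reaction stand two molecules: a six-membered ring running C5, C7, N10, N8, C1, N9, and an alkene with the double bond C4-C11, whose C4 also carries a methyl group. On the right-hand side stands one bicyclic molecule. It has two bonds that the left-hand side lacks, C7-C4 and C1-C11, and no connection between two atoms is gone. C4-C11 drops to a single bond. N10-N8 rises to a double bond, and C5-N9 rises to a double bond. C7-N10, N8-C1, C5-C7 and C1-N9 drop to single bonds. C7 and C1 are now the bridgeheads, linked by three bridges of two atoms each: C4-C11, N10-N8 and C5-N9. The changed group sits on an atom whose bonds change: on the left-hand side on C4 of the double bond, on the right-hand side on C4 of a bridge, bonded to C7 and C11.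

The four numbers rest on the structures optimised at B3LYP-D3(BJ)/def2-SVP; two reaction energies within 1.0 kcal/mol of each other are too close to call; otherwise the more negative one is named as the lower; right-hand side less left-hand side, taken between the separate, relaxed molecules of the two sides: that is either member's reaction energy; neither the kind of energy nor the medium changes: each number is an electronic reaction energy in the gas phase. The acetyl member's reaction energy at B3LYP-D3(BJ)/def2-SVP amounts to -11.9 kcal/mol, the formyl member's to -9.6 kcal/mol, so that the acetyl member lies 2.3 kcal/mol lower. The acetyl member has a reaction energy of -6.1 kcal/mol at B3LYP-D3(BJ)/def2-TZVP, the formyl member one of -3.9 kcal/mol; the difference comes to 2.2 kcal/mol, and the lower value belongs to the acetyl member. Subtracting the acetyl member's reaction energy from the formyl member's gives the energy of a formal exchange: the formyl member's reaction forwards, the acetyl member's backwards. The acetyl member's reaction energy shifts by +5.8 kcal/mol between B3LYP-D3(BJ)/def2-SVP and B3LYP-D3(BJ)/def2-TZVP; the formyl member's shifts by +5.7 kcal/mol: the difference goes from +2.3 kcal/mol to +2.2 kcal/mol, a change of 0.1 kcal/mol. Within the class (319 counted pairs from 277 reactions), by size, reaction energies shift by 5.9 kcal/mol in the median and differences change by 0.6 kcal/mol; eight in ten differences change by no more than 1.2 kcal/mol; ranking is possible at B3LYP-D3(BJ)/def2-SVP for 233 pairs: at B3LYP-D3(BJ)/def2-TZVP the ranking comes out the same in 206, opposite in none, too close to call in 27; the pairs counted for the class include this pair. On a further pair from this class, the difference at B3LYP-D3(BJ)/def2-SVP serves as the estimate at B3LYP-D3(BJ)/def2-TZVP, to within 1.2 kcal/mol eight times out of ten; the ranking is kept in 206 of 233 ranked pairs; one reaction energy alone shifts by 5.9 kcal/mol in the median, at least double the 0.6 kcal/mol of a difference; whether either level is right in itself, these counts do not say. Carried over unchanged, this pair's difference would be off by 0.1 kcal/mol, within the 1.2 kcal/mol allowed; the acetyl member stays the lower member, at B3LYP-D3(BJ)/def2-SVP and at B3LYP-D3(BJ)/def2-TZVP.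

How often such an estimate holds was counted on some computed cases of the class; for further cases it may hold less often.

On the same geometries the more reliable ωB97M-V/def2-TZVP gives reaction energies of -16.2 kcal/mol for the acetyl member and -14.0 kcal/mol for the formyl member.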